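In `[CH2:3]=[C:7](F)C=O`, C7 bears both a fluorine atom and a formyl group, while C3, the other end of that double bond, is a methylene end. In `[CH2:1]=[CH:4][CH:2]=[CH2:6]`, no substituent stands on any of the four carbons: C1 and C6 are methylene ends, and C4 and C2 are the two inner carbons. The step is drawn as `[CH2:1]=[CH:4][CH:2]=[CH2:6].O=C[C:7](F)=[CH2:3]>>O=C[C@:7]1(F)[CH2:6][CH:2]=[CH:4][CH2:1][CH2:3]1`. The step drawn here, read from left to right, is a Diels-Alder reaction.

Two bonds form, C1-C3 and C6-C7, and a six-membered ring closes in the drawn product. C4-C2 rises to a double bond. C1-C4, C2-C6 and C3-C7 each drop to a single bond. Fluorine and the formyl group stay on C7, and the carbon-oxygen double bond of the formyl group is drawn alike on both sides.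

The saddle point and the minima on both sides were optimised at B3LYP-D3(BJ)/def2-SVP. At that saddle point the reacting atoms form a ring of six atoms, the arrangement is exo with the formyl group as reference, and the carbonyl group on C7 is s-cis. Every other level enters as a single point on these geometries. How high is the barrier at the geometry's own level? How far does its value differ at each of the others, and what does each give for the reaction energy?

The setting, unless another is named: electronic energy, B3LYP-D3(BJ)/def2-SVP, the gas phase, with a barrier measured from the separated molecules. On that footing the calculation arrives at a barrier that comes to 10.5 kcal/mol above the separated molecules, in electronic energy at B3LYP-D3(BJ)/def2-SVP in the gas phase. The step as a whole has a reaction energy that comes to -47.3 kcal/mol between the separate, relaxed molecules of the two sides, in electronic energy at B3LYP-D3(BJ)/def2-SVP in the gas phase.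

The first single point changes the basis set alone, and for the saddle point it gives a barrier that comes to 9.8 kcal/mol above the separated molecules, in electronic energy at B3LYP-D3(BJ)/6-31G(d)//B3LYP-D3(BJ)/def2-SVP in the gas phase. For the whole step, that calculation has a reaction energy that comes to -47.4 kcal/mol between the separate, relaxed molecules of the two sides, in electronic energy at B3LYP-D3(BJ)/6-31G(d)//B3LYP-D3(BJ)/def2-SVP in the gas phase. Going from B3LYP-D3(BJ)/def2-SVP to B3LYP-D3(BJ)/6-31G(d)//B3LYP-D3(BJ)/def2-SVP, in electronic energy in the gas phase, moves the barrier, counted from the separated molecules, by 0.7 kcal/mol: the two values count as about the same.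

The next single point returns to the basis set of the optimisation. The saddle point now stands at a barrier that comes to 18.6 kcal/mol above the separated molecules, in electronic energy at B3LYP/def2-SVP//B3LYP-D3(BJ)/def2-SVP in the gas phase. The two ends of the step are separated by a reaction energy that comes to -40.5 kcal/mol between the separate, relaxed molecules of the two sides, in electronic energy at B3LYP/def2-SVP//B3LYP-D3(BJ)/def2-SVP in the gas phase. Going from B3LYP-D3(BJ)/def2-SVP to B3LYP/def2-SVP//B3LYP-D3(BJ)/def2-SVP, in electronic energy in the gas phase, raises the barrier, counted from the separated molecules, by 8.1 kcal/mol.

Finally, functional and basis set both change. These single points yield a barrier that comes to 16.0 kcal/mol above the separated molecules, in electronic energy at M06-2X/def2-TZVP//B3LYP-D3(BJ)/def2-SVP in the gas phase. For the step as a whole there is a reaction energy that comes to -47.9 kcal/mol between the separate, relaxed molecules of the two sides, in electronic energy at M06-2X/def2-TZVP//B3LYP-D3(BJ)/def2-SVP in the gas phase. Going from B3LYP-D3(BJ)/def2-SVP to M06-2X/def2-TZVP//B3LYP-D3(BJ)/def2-SVP, in electronic energy in the gas phase, raises the barrier, counted from the separated molecules, by 5.5 kcal/mol.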